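`[BH3-:4][NH3+:1].C[C@H](OC(F)(F)F)[CH:7]=[O:2]`

The bonds to be made are H1-O2 and H4-C7, and the bonds to be broken are H1-N1 and B4-H4, in this reaction: `[BH3-:4][NH3+:1].C[C@H](OC(F)(F)F)[CH:7]=[O:2]>>[BH2:4][NH2:1].C[C@H](OC(F)(F)F)[CH2:7][OH:2]`. As drawn, from left to right, this step is a transfer of two hydrogens from an amine borane to a carbonyl group.

Take the two starting materials in turn. In `[BH3-:4][NH3+:1]` boron B4 is bonded to nitrogen N1, with a formal negative charge on B4 and a formal positive charge on N1. H4 is bonded to B4 and H1 to N1, and each of these two heavy atoms holds two further hydrogens. In `C[C@H](OC(F)(F)F)[CH:7]=[O:2]` C7 carries one hydrogen and is double bonded to O2, and the carbon next to it holds a methyl group, a hydrogen and a trifluoromethoxy group.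

The drawing asks for H4 to pass from B4 to C7 and for H1 to pass from N1 to O2. C7-O2 drops to a single bond. On the right of the arrow stand `[BH2:4][NH2:1]`, where B4 and N1 each keep two hydrogens, stay bonded to each other and carry no formal charge, and the alcohol `C[C@@H]([CH2:7][OH:2])OC(F)(F)F`, where O2 holds the former H1 and C7 holds the former H4 beside the hydrogen it already had. So two hydrogens change partners, and what a chemist wants to see is how those moves are timed and what they cost.

To put figures on that, the level is B3LYP-D3(BJ)/def2-SVP in the gas phase and the energies are given in electronic energy, unless something else is named; a barrier is counted from the complex of the two partners. For the bonds, the bond orders are of Wiberg's kind, in the IAO basis.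

Look at H1 with N1 and O2, and at H4 with B4 and C7, where at 24% of the stretch of the path in which the bonds change the electronic energy at B3LYP-D3(BJ)/def2-SVP in the gas phase is 4.2 kcal/mol above the complex of the two partners, with H1-O2 at 1.62 Å (bond order 0.12), H4-C7 at 1.74 Å (0.16), H1-N1 at 1.05 Å (0.77), B4-H4 at 1.25 Å (0.78).

Where does the transition state lie? The transition state comes at 43% of the stretch of the path in which the bonds change. The climb to it comes out as a barrier of 5.8 kcal/mol in electronic energy above the complex of the two partners at B3LYP-D3(BJ)/def2-SVP in the gas phase. Beside that stands a barrier of 9.9 kcal/mol in electronic energy above the complex of the two partners at ωB97M-V/def2-TZVP//B3LYP-D3(BJ)/def2-SVP in the gas phase.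

How far have the four bonds got by then? The four forming and breaking bonds have made 34% of their change in bond order at the transition state, on average: by that measure (under 40% early, over 60% late) it is early; where it lies on the way, in per cent of the stretch, is another measure.

How do the two bonds at H4 stand against the two at H1 at that point? At the transition state, H1-O2 is less advanced than H4-C7, and B4-H4 is further along than H1-N1 at the transition state.

And how do the two bonds at H4 stand against each other? At the transition state, B4-H4 and H4-C7 are about equally far along.

Do the two bonds at H1 change together or one after the other? Along the path H1-O2 and H1-N1 change together.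

At what point of the stretch is each bond at H4 half changed? H4-C7 is half changed at 47% of the stretch of the path in which the bonds change, and B4-H4 is half changed at 46% of that stretch.

The new bonds H1-O2 and H4-C7 are the ones to look at next, beside the old bonds H1-N1 and B4-H4. In the calculation, at 96% of the stretch of the path in which the bonds change the electronic energy at B3LYP-D3(BJ)/def2-SVP in the gas phase is 15.5 kcal/mol below the complex of the two partners, with H1-O2 at 0.98 Å (bond order 0.78), H4-C7 at 1.11 Å (0.88), H1-N1 at 1.84 Å (0.09), B4-H4 at 1.93 Å (0.07).

At 96% of that stretch the path is not yet at its end: the energy there lies 4.7 kcal/mol above the minimum at the product end of the path. The calculation finds a reaction energy in electronic energy between the minima at the two ends of the path at B3LYP-D3(BJ)/def2-SVP in the gas phase that comes to -20.2 kcal/mol.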